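`C[B@@H-:5](c1ccccc1F)[N+:1](C)=[CH2:6]`

Which bonds change in the step below, and how high is its barrier? Boron B5 bears a methyl group, a phenyl ring with a fluorine beside the point of attachment, the hydrogen H5 and the nitrogen N1. Besides B5, N1 bears a methyl group and is double-bonded to C6, a methylene end. The reaction as drawn is `C[B@@H-:5](c1ccccc1F)[N+:1](C)=[CH2:6]>>C[B:5](c1ccccc1F)[N:1](C)[CH3:6]`. The step drawn here, read from left to right, is a hydride shift from boron to carbon in the Lewis adduct of a borane and an imine. The step starts from the Lewis adduct of the borane and the imine, and the B-N bond stays; the saddle point and the path are computed here for that adduct alone, in the gas phase. The reactant carries a formal plus charge on N1 and a formal minus charge on B5, and it is neutral overall. B5 has four different neighbours and is a stereocentre as drawn. N1 has three neighbours, one of them through the double bond. In the step, H5 changes partner: the B5-H5 bond breaks and the H5-C6 bond forms. The C6-N1 double bond drops to a single bond. The product is free of formal charges. Its B5 has three neighbours, and its C6 is a new methyl group on N1, with H5 as its third hydrogen. Both barriers are electronic energies in the gas phase, counted from the reactant at its lowest located minimum, on geometries from B3LYP-D3(BJ)/def2-SVP. The barrier of this step: 30.1 kcal/mol at M06-2X/def2-TZVP; 29.7 kcal/mol at ωB97M-V/def2-TZVP; the move, -0.4 kcal/mol. The 108 steps of its class computed alike show -0.5 kcal/mol in the median for that change, eight of ten between -0.9 kcal/mol and +0.3 kcal/mol: this step lies inside that span. At -0.5 kcal/mol the class's median move adds little, so the allowance matters most; the class's median added to the barrier at M06-2X/def2-TZVP estimates the barrier at ωB97M-V/def2-TZVP for a next step computed alike, 0.8 kcal/mol being the allowance: in the class itself that held for eight of ten or more of the steps. With nothing added this step's barriers at M06-2X/def2-TZVP and at ωB97M-V/def2-TZVP lie 0.4 kcal/mol apart; once the median is added the distance is 0.1 kcal/mol (the sum: 29.6 kcal/mol): within the allowance. This step belongs to the 108 steps counted.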